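A: Take `COC[C:2]#[N+:5][CH-:8][C:3](C1CC1)=[O:6]>>COC[c:2]1[n:5][cH:8][c:3](C2CC2)[o:6]1`. The one new bond is C2-O6, and no bond is drawn as breaking.

B: What else differs between the two drawings?

A: C2-N5 is a triple bond on the left and part of a five-membered ring on the right. C3-O6 drops to a single bond, and C8-C3 gains double-bond character. In the reactant, N5 carries a positive formal charge and C8 a negative one, while the product carries no formal charges. The methoxymethyl group stays on C2 and the cyclopropyl group stays on C3. As drawn, from left to right, this step is a ring closure of a C-acyl nitrile ylide to an oxazole.

B: Where do the structures come from?

A: The saddle point and the minima on both sides were optimised at B3LYP-D3(BJ)/def2-SVP. Every other level here is a single point on those geometries.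

B: Then two questions are open. How high is the barrier for closing C2-O6, and how far does that number differ from level to level?

A: Begin with the level of the geometries. Unless something else is named, an energy here is an electronic energy at B3LYP-D3(BJ)/def2-SVP in the gas phase and a barrier is counted from the reactant at its lowest located minimum. For this ring closure the calculation gives a barrier of 3.6 kcal/mol in electronic energy above the reactant at its lowest located minimum at B3LYP-D3(BJ)/def2-SVP in the gas phase.

B: And the energy of the step as a whole?

A: The ring closure has a reaction energy that comes to -34.0 kcal/mol in electronic energy between the reactant and the product, each at its lowest located minimum at B3LYP-D3(BJ)/def2-SVP in the gas phase.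

B: Take PBE0-D3(BJ)/def2-SVP next, on the same structures.

A: The closure of the ring there has a barrier of 3.4 kcal/mol in electronic energy above the reactant at its lowest located minimum at PBE0-D3(BJ)/def2-SVP//B3LYP-D3(BJ)/def2-SVP in the gas phase. The step as a whole has a reaction energy that comes to -40.1 kcal/mol in electronic energy between the reactant and the product, each at its lowest located minimum at PBE0-D3(BJ)/def2-SVP//B3LYP-D3(BJ)/def2-SVP in the gas phase. Set against B3LYP-D3(BJ)/def2-SVP, PBE0-D3(BJ)/def2-SVP//B3LYP-D3(BJ)/def2-SVP moves the barrier, counted from the reactant at its lowest located minimum, by 0.2 kcal/mol: the two values count as about the same; both barriers are in electronic energy in the gas phase.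

B: Three levels remain, one basis set after another. What does M06-2X/6-31G(d) give?

A: On the same geometries the ring closure comes out with a barrier of 4.2 kcal/mol in electronic energy above the reactant at its lowest located minimum at M06-2X/6-31G(d)//B3LYP-D3(BJ)/def2-SVP in the gas phase. Between the two ends of the step stands a reaction energy that comes to -43.6 kcal/mol in electronic energy between the reactant and the product, each at its lowest located minimum at M06-2X/6-31G(d)//B3LYP-D3(BJ)/def2-SVP in the gas phase. Set against B3LYP-D3(BJ)/def2-SVP, M06-2X/6-31G(d)//B3LYP-D3(BJ)/def2-SVP moves the barrier, counted from the reactant at its lowest located minimum, by 0.6 kcal/mol: the two values count as about the same; both barriers are in electronic energy in the gas phase.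

B: Now M06-2X/6-311+G(d,p).

A: On those geometries the ring closure has a barrier of 4.3 kcal/mol in electronic energy above the reactant at its lowest located minimum at M06-2X/6-311+G(d,p)//B3LYP-D3(BJ)/def2-SVP in the gas phase. For the whole step the calculation has a reaction energy that comes to -40.7 kcal/mol in electronic energy between the reactant and the product, each at its lowest located minimum at M06-2X/6-311+G(d,p)//B3LYP-D3(BJ)/def2-SVP in the gas phase. Set against B3LYP-D3(BJ)/def2-SVP, M06-2X/6-311+G(d,p)//B3LYP-D3(BJ)/def2-SVP moves the barrier, counted from the reactant at its lowest located minimum, by 0.7 kcal/mol: the two values count as about the same; both barriers are in electronic energy in the gas phase.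

B: And the last one, M06-2X/def2-TZVP?

A: On those same geometries the closure of C2-O6 has a barrier of 4.5 kcal/mol in electronic energy above the reactant at its lowest located minimum at M06-2X/def2-TZVP//B3LYP-D3(BJ)/def2-SVP in the gas phase. The step from ylide to oxazole has a reaction energy that comes to -41.2 kcal/mol in electronic energy between the reactant and the product, each at its lowest located minimum at M06-2X/def2-TZVP//B3LYP-D3(BJ)/def2-SVP in the gas phase. Set against B3LYP-D3(BJ)/def2-SVP, M06-2X/def2-TZVP//B3LYP-D3(BJ)/def2-SVP moves the barrier, counted from the reactant at its lowest located minimum, by 0.9 kcal/mol: the two values count as about the same; both barriers are in electronic energy in the gas phase.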